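In the step `C[c:3]1nc[cH:8][n:1][n:4]1.[CH:7]#[CH:2]>>C[c:3]1nc[cH:8][cH:2][cH:7]1.[N:1]#[N:4]`, a methyl group sits on C3 and a hydrogen on C8 of the ring, and each alkyne carbon, C7 and C2, carries one hydrogen. The step drawn here, read from left to right, is a Diels-Alder reaction of a triazine or pyridazine with an alkyne in which dinitrogen leaves in the same kinetic step. From the saddle point the path followed at this level leads down to the aromatic ring and dinitrogen and passes the bicyclic adduct's geometry without stopping at a minimum. The left side holds two molecules. One is a methyl-substituted triazine, a six-membered ring of three nitrogens and three carbons; the other is acetylene, two carbons joined by a triple bond. The right side also holds two molecules: a methylpyridine, a six-membered ring with one nitrogen, and dinitrogen. C3 and C8 stand opposite each other in the triazine ring, linked along one side through N4 and N1. On the product side, C3-C7 and C8-C2 are new bonds, and they place C7 and C2 in the ring. C3-N4 and N1-C8 are gone, which separates N1 and N4 from the ring. N4-N1, a ring bond on the left, is the triple bond of dinitrogen on the right. C7-C2, the triple bond of acetylene, is a ring bond of the methylpyridine. Geometries, harmonic frequencies and energies are all computed at B3LYP-D3(BJ)/def2-SVP in the gas phase; the two reaction energies told here are taken between the separate, relaxed molecules of the two sides, as the product side's energy less the reactant side's; throughout this class two molecules become two others; each species counts as an ideal gas at 1 atm, 298.15 K. This step has an electronic reaction energy of -100.0 kcal/mol; in free energy it stands at -98.0 kcal/mol: a correction of +2.0 kcal/mol. By itself the entropy term is +0.4 kcal/mol: no molecule is gained or lost, so little free motion is traded for vibration or back; zero-point energy and thermal enthalpy make up the other +1.6 kcal/mol of the correction. Class aside, over 2,071 computed steps in which two molecules become two others, none larger than 23 non-hydrogen atoms, the middle one of the corrections is +1.9 kcal/mol; four in five stay between +0.1 kcal/mol and +3.7 kcal/mol; for a step whose class is not counted, that gives: electronic reaction energy plus 1.9 kcal/mol, margin 1.8 kcal/mol. A step run backwards has the opposite correction, though, so that estimate holds only for steps like those counted. Among 156 counted steps of this class the median correction is +3.9 kcal/mol; +2.1 kcal/mol to +4.9 kcal/mol holds four in five; the step told here stands under that range. To estimate the reaction energy in free energy of a further step of this class, add 3.9 kcal/mol to its electronic reaction energy and allow 1.8 kcal/mol, that range's farthest reach from its median; a margin here is on the correction alone, not on the reaction energy's own accuracy. Worked on this step, the rule by the count of molecules gives -98.1 kcal/mol; computed: -98.0 kcal/mol; 0.1 kcal/mol apart, inside the count's margin of 1.8 kcal/mol. The class's rule yields -100.0 kcal/mol plus 3.9 kcal/mol, that is -96.1 kcal/mol, and leaves 1.9 kcal/mol to the computed -98.0 kcal/mol: outside the class's margin of 1.8 kcal/mol; of the two the rule by the count of molecules lands nearer.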